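How does this ring lose its two hydrogens, and how high is the climb on the way?

Let us start with what sits where in the drawing. The reactant is `[CH:6]1=[CH:9][C@@H:8](c2ccncc2)O[CH2:7]1`, a five-membered ring of four carbons and one oxygen. With labels, C8 stands on one side of the ring oxygen and C7 on the other. C8 carries H8 and also a pyridine ring, joined through the pyridine carbon opposite the nitrogen. C7 carries H7 and one further hydrogen. C9 is bonded to C8, C6 is bonded to C7, and C9 and C6 are joined by the ring's double bond. So the two hydrogens that matter sit on the two saturated ring carbons, each right next to the oxygen, and the double bond lies across the ring from the oxygen. The whole step, with its labels, is `c1cc([C@H:8]2O[CH2:7][CH:6]=[CH:9]2)ccn1>>c1cc(-[c:8]2o[cH:7][cH:6][cH:9]2)ccn1.[H][H]`. The step drawn here, read from left to right, is a loss of dihydrogen from a five-membered ring (a 1,4-elimination across the ring).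

Now read the changes off the drawing. H8-C8 and C7-H7 break. H8-H7 forms. The ring itself is rewritten: C8-C9 rises to a double bond, C6-C7 rises to a double bond, and C9-C6 drops to a single bond. The two products are `[cH:6]1[cH:7]o[c:8](-c2ccncc2)[cH:9]1` and `[H][H]`. The ring product keeps the oxygen and keeps the pyridine ring on C8, and C7 keeps its further hydrogen. The pyridine nitrogen and the ring oxygen carry no labels, and no bond of theirs stands among those that change.

What would one expect from these structures alone? The forecaster reasoned that H8, C8, C9, C6, C7 and H7 would form a cyclic array. It expected the hydrogens to move in a single event with no intermediate, and it expected that event to give a path of one stage. The forecaster thought that joining two hydrogens that were never bonded would be costly. It judged the barrier from comparable dehydrogenations, and it expected the gain of the furan ring and the pyridyl group on C8 to ease that cost slightly. The pyridyl group should also make the two hydrogens differ. The forecaster argued that the pyridine ring could delocalize the electron density of a stretching H8-C8. H8-C8 should therefore break earlier, with C7-H7 lagging. With both hydrogens partly transferred, the transition state should be central.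

Now to the calculation, and to the way its numbers are counted. Barriers are counted from the minimum at the reactant end of the path; unless something else is named they are given in electronic energy, in the gas phase, at B3LYP-D3(BJ)/def2-SVP. Bond orders are Wiberg bond orders in the IAO basis and charges are IAO charges. Along the path, keep your eye on the three bonds around the two hydrogens: H8-H7, H8-C8 and C7-H7. Start the walk with these bonds; at 5% of the stretch of the path in which the bonds change the electronic energy at B3LYP-D3(BJ)/def2-SVP in the gas phase is 24.7 kcal/mol above the minimum at the reactant end of the path, with H8-H7 at 1.61 Å (bond order 0.05), H8-C8 at 1.20 Å (0.82), C7-H7 at 1.17 Å (0.86).

How high does the path go from there? The calculation finds a barrier in electronic energy above the minimum at the reactant end of the path at B3LYP-D3(BJ)/def2-SVP in the gas phase that comes to 48.5 kcal/mol. Right beside it stands a barrier in electronic energy above the minimum at the reactant end of the path at ωB97M-V/def2-TZVP//B3LYP-D3(BJ)/def2-SVP in the gas phase that comes to 52.1 kcal/mol. For the height, the blind forecast of 43.0 kcal/mol for the barrier in electronic energy above the minimum at the reactant end of the path at B3LYP-D3(BJ)/def2-SVP in the gas phase was 5.5 kcal/mol too low.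

Where along the stretch does the top stand? The transition state lies at 37% of the stretch of the path in which the bonds change. The blind forecast that the transition state would be central holds: judged by how far the bond changes have come, the transition state is central.

Do the two carbon-hydrogen bonds go one after the other or in the same movement? Compare the marks along the stretch for the three bonds. H8-C8 reaches half of its change at 37% of the stretch of the path in which the bonds change, and C7-H7 reaches half of its change at 39% of that stretch. H8-H7 reaches half of its change at 42% of that stretch. H8-C8 and C7-H7 are about equally far along at the transition state. On the sequence of the two carbon-hydrogen bonds, the blind forecast that H8-C8 would change before C7-H7 along the path stays open: the calculation does not settle it. The forecast that the path would run in one stage holds: the path has a single stage.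

Beyond the top, look at the same three bonds again; at 91% of the stretch of the path in which the bonds change the electronic energy at B3LYP-D3(BJ)/def2-SVP in the gas phase is 22.4 kcal/mol above the minimum at the reactant end of the path, with H8-H7 at 0.77 Å (bond order 0.91), H8-C8 at 2.05 Å (0.05), C7-H7 at 2.02 Å (0.06). The point at 91% of that stretch is not the path's end: its energy stands 16.3 kcal/mol above the minimum at the product end of the path. The step as a whole comes with a 6.1 kcal/mol reaction energy in electronic energy between the minima at the two ends of the path at B3LYP-D3(BJ)/def2-SVP in the gas phase.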